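`CC[C:5]#[C:8]CC.Cl[B:2](Cl)[Cl:9]`

Each alkyne carbon, C5 and C8, carries one ethyl group, attached through its methylene carbon, and those two groups are all that sits on the triple bond. The alkyne is symmetric as drawn, and C5 and C8 differ by their labels alone. The partner is boron trichloride: B2 holds three chlorines, and the one labelled Cl9 is the one that reacts. Neither molecule has a ring, and neither carries a formal charge. The reaction as drawn: `CC[C:5]#[C:8]CC.Cl[B:2](Cl)[Cl:9]>>CC/[C:5](=[C:8](\CC)[Cl:9])[B:2](Cl)Cl`. As drawn, from left to right, this step is a haloboration of an alkyne, boron and the halogen adding to one side over four centres. The four centres are C5, C8, B2 and Cl9. C5-B2 forms and C8-Cl9 forms, while B2-Cl9 breaks. C5-C8, a triple bond in the alkyne, is a double bond in the product. On that new double bond, C5 bears an ethyl group and boron with its two remaining chlorines, and C8 bears an ethyl group and Cl9. The drawing puts the two ethyl groups on the same side of the double bond. Electronic energies in the gas phase, barriers from the separated molecules; both levels on geometries from B3LYP-D3(BJ)/def2-SVP. The barrier of this step: 4.7 kcal/mol at B3LYP-D3(BJ)/def2-SVP; 8.8 kcal/mol at ωB97M-V/def2-TZVP; the move, +4.1 kcal/mol. Over 53 steps of the class, computed alike, that change has a median of +4.2 kcal/mol; its middle eight tenths run from +2.6 kcal/mol to +4.9 kcal/mol: this step lies inside that span. Take the barrier at B3LYP-D3(BJ)/def2-SVP of a next step computed alike and add the median of its class; the barrier at ωB97M-V/def2-TZVP should lie within 1.6 kcal/mol of that: of the steps counted, eight of ten or more bear that out. This step's own barriers, 4.7 kcal/mol at B3LYP-D3(BJ)/def2-SVP and 8.8 kcal/mol at ωB97M-V/def2-TZVP, differ by 4.1 kcal/mol; once the median is added the distance is 0.1 kcal/mol (the sum: 8.9 kcal/mol): within the allowance. The 53 steps counted include this step.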